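`OC[C:2](/[CH:4]=[CH:7]\[CH:6]=[CH2:1])=[CH2:9]>>OC[C:2]1=[CH:4][CH:7]=[CH:6][CH2:1][CH2:9]1`

`c1ccc([C:2](/[CH:4]=[CH:7]\[CH:6]=[CH2:1])=[CH2:9])nc1>>c1ccc([C:2]2=[CH:4][CH:7]=[CH:6][CH2:1][CH2:9]2)nc1`

As drawn, from left to right, either reaction is a 6 pi electrocyclic ring closure.

The one change between these two structures is the group on C2: a hydroxymethyl group in the hydroxymethyl member, and in the 2-pyridyl member a 2-pyridyl ring, attached through the ring carbon next to nitrogen. The rest of the two molecules is identical. Each is an open chain of six carbons with three double bonds, C9 to C2, C4 to C7 and C6 to C1, linked by two single bonds. The middle double bond is drawn cis. The two methylene ends, C1 and C9, are the atoms that join. In both members C1-C9 forms, and no bond breaks. C1-C6 drops to a single bond, C7-C4 drops to a single bond and C2-C9 drops to a single bond. C6-C7 rises to a double bond and C4-C2 rises to a double bond. The varied group sits on neither joining atom: C2 is bonded directly to C9, so the group stands next to the new bond. Each product is a six-membered carbon ring with two double bonds linked by one single bond. In that ring the group stands on C2, a carbon of the double bond to C4.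

The numbers compared are electronic energies at B3LYP-D3(BJ)/def2-SVP; which barrier is the lower is said only for gaps over 1.0 kcal/mol; no structure is optimised anew in the solvent model: the geometries are the gas-phase ones; for either member a barrier is the height above the reactant at its lowest located minimum. The hydroxymethyl member's barrier stands at 26.0 kcal/mol and the 2-pyridyl member's at 23.3 kcal/mol in the gas phase, a gap of 2.7 kcal/mol with the 2-pyridyl member as the lower. In a conductor-like polarizable continuum model of acetonitrile the barrier is 25.8 kcal/mol for the hydroxymethyl member and 22.9 kcal/mol for the 2-pyridyl member, a gap of 2.9 kcal/mol with the 2-pyridyl member as the lower. The change from the gas phase to the conductor-like model of acetonitrile moves the hydroxymethyl member's barrier by -0.2 kcal/mol and the 2-pyridyl member's by -0.4 kcal/mol; the gap between the two, counted as the 2-pyridyl member's barrier less the hydroxymethyl member's, changes from -2.7 kcal/mol to -2.9 kcal/mol, by 0.2 kcal/mol. Over 108 counted pairs, made of 88 reactions of this class, barriers move by 0.2 kcal/mol in the median, gaps by 0.2 kcal/mol, each taken without its sign; in eight of ten pairs the gap moves by 0.5 kcal/mol at most; of the 74 pairs whose gap is called in the gas phase, the order is kept in the conductor-like model of acetonitrile by 67, turned round by none and too close to call for 7; the count holds this pair too. Should a further pair of this class come up, what the gap is in the gas phase serves as the estimate in the conductor-like model of acetonitrile, and 0.5 kcal/mol is what eight of ten keep within; a single barrier moves no further here than a gap: 0.2 kcal/mol in the median against 0.2 kcal/mol; the 0.5 kcal/mol comes from the spread of the gaps' moves and holds nothing of the error of the continuum model. With 0.2 kcal/mol, the move of this pair's gap lies within the 0.5 kcal/mol that eight of ten keep; the order of the two holds, with the 2-pyridyl member the lower in the gas phase as in the conductor-like model of acetonitrile.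

How often such an estimate holds was counted on some computed cases of the class; for further cases it may hold less often.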